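`CCOC(=O)c1ccc[c:2]([C:1](=O)[N:6]=[N+:9]=[N-:4])c1`

Two groups stand on the benzene ring of the reactant: an ethyl ester group and an acyl azide group. The ring carbon that bears the acyl azide group is C2, and the ethyl ester group stands meta to it, with one ring carbon between the two substituted positions. C2 has two ring carbons as neighbours and the carbonyl carbon C1 as its third partner. C1 carries a doubly bonded oxygen and N6, the nitrogen at the start of the azide chain N6, N9, N4. In this chain, drawn with two double bonds, N9 has a formal positive charge and N4 a formal negative charge, while N6 has no formal charge and bears no hydrogen. The reaction as drawn is `CCOC(=O)c1ccc[c:2]([C:1](=O)[N:6]=[N+:9]=[N-:4])c1>>CCOC(=O)c1ccc[c:2]([N:6]=[C:1]=O)c1.[N:9]#[N:4]`. The step drawn here, read from left to right, is a Curtius rearrangement.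

The left side holds one molecule, `CCOC(=O)c1ccc[c:2]([C:1](=O)[N:6]=[N+:9]=[N-:4])c1`, and the right side holds two: the isocyanate `CCOC(=O)c1ccc[c:2]([N:6]=[C:1]=O)c1` and dinitrogen `[N:9]#[N:4]`. Setting the two sides against each other gives the bond changes. One bond forms, C2-N6, and the ring carbon ends up on nitrogen. Two bonds break: C2-C1 breaks, which detaches the carbonyl carbon from the ring, and N6-N9 breaks, which releases N9 and N4 as a separate molecule. In the same step, C1-N6 rises to a double bond, and N9-N4 rises to a triple bond. C2 keeps its two ring neighbours and exchanges C1 for N6 as its third partner. N6 keeps C1 as a partner and exchanges N9 for C2. C1 now has two partners, N6 and the oxygen, with a double bond drawn to each; the carbon-oxygen bond is drawn double on both sides of the arrow. The formal charges of the azide chain are gone on the right side, where both molecules are drawn neutral. The ethyl ester group has no labelled atom and is drawn identically on both sides.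

At B3LYP-D3(BJ)/def2-SVP in the gas phase: electronic energies, counted from the minimum at the reactant end of the path; a bond's progress is the share made of its change in Wiberg bond order between the path's two ends. 41.0 kcal/mol up to the saddle point, -46.3 kcal/mol from end to end of the path. The saddle point in numbers: C2-N6 2.12 Å (bond order 0.18), C2-C1 1.56 Å (bond order 0.80) and N6-N9 1.76 Å (bond order 0.52). At the saddle point the three forming and breaking bonds have come 34% of their way on the mean; its class, 165 steps computed alike, has a median of 35%, with eight of ten from 33% to 36%: this step lies at the lower edge of that span, within a point of its end. Up to a reaction energy of -47.7 kcal/mol, their median, these steps make up the more downhill half, with saddle points at a median of 35%; the other half at 35%: within a point of each other: in this class the two halves do not part; this step is of the less downhill half. Three classes computed alike, in the order of their median reaction energies, each with that median and with the median of how far the bonds have come at its saddle points: this step's own class, 165 steps: -47.7 kcal/mol, 35%; 174 steps of the kind a 6 pi electrocyclic ring closure: -22.7 kcal/mol, 40%; 71 steps of the kind a 1,3-dipolar cycloaddition of nitrous oxide to an alkene: +0.9 kcal/mol, 42%. Eight of ten or more of the steps of this step's class keep within 2 points of its median; allow for as much on a next step of the class. With the geometries unchanged, a better level, ωB97M-V/def2-TZVP, gives this step a barrier of 31.9 kcal/mol and a reaction energy of -54.4 kcal/mol. At ωB97M-V/def2-TZVP the median reaction energy for this step's class would be about -56 kcal/mol in place of -47.7 kcal/mol. At ωB97M-V/def2-TZVP the median reaction energy for the 1,3-dipolar cycloaddition of nitrous oxide to an alkene would be about -5 kcal/mol in place of +0.9 kcal/mol, so over half of the steps counted for it are downhill, not uphill.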